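`C[N+:9](C)([O-:1])[C:8]1(C2OCCO2)CC[CH2:5]1>>C[N:9](C)[OH:1].C1COC([C:8]2=[CH:5]CC2)O1`

`C[C:8]1([N+:9](C)(C)[O-:1])CC[CH2:5]1>>C[C:8]1=[CH:5]CC1.C[N:9](C)[OH:1]`

The two reactions drawn here belong to one class: read from left to right, each is a Cope elimination.

The single change between the two structures is the group on C8: the 1,3-dioxolan-2-yl member carries a 1,3-dioxolan-2-yl ring there, a cyclic acetal joined through the carbon between its two oxygens, and the methyl member carries a methyl group. The rest of the two reactants is the same. Each is a cyclobutane with an amine oxide on one ring carbon. That carbon is C8, and it holds N9, which bears two methyl groups, a formal positive charge and O1 with a formal negative charge. C5 is the ring neighbour of C8, and it carries H5. In both reactions O1 takes H5 from C5: H5-O1 forms, H5-C5 breaks and C8-N9 breaks. C5-C8 rises to a double bond. The changed group sits directly on C8, an atom of the breaking C8-N9 bond, and it stays on that atom. Both reactions give dimethylhydroxylamine, which holds N9, O1 and H5. The other product is a cyclobutene with its double bond between C5 and C8, and the changed group remains on C8.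

All barriers here are electronic energies in the gas phase; the energies at both levels rest on the geometries optimised at B3LYP-D3(BJ)/def2-SVP; gaps of 1.0 kcal/mol or less are left uncalled; the two barriers have the same kind of zero: the reactant at its lowest located minimum.

For the 1,3-dioxolan-2-yl member the barrier at B3LYP/def2-SVP is 19.8 kcal/mol, for the methyl member it is 22.0 kcal/mol; between the two lies a gap of 2.2 kcal/mol, the 1,3-dioxolan-2-yl member being the lower.

At B3LYP-D3(BJ)/def2-SVP one finds a barrier of 21.7 kcal/mol for the 1,3-dioxolan-2-yl member and of 23.5 kcal/mol for the methyl member: the two lie 1.8 kcal/mol apart, and the 1,3-dioxolan-2-yl member has the lower barrier.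

The 1,3-dioxolan-2-yl member's barrier moves by +1.9 kcal/mol from B3LYP/def2-SVP to B3LYP-D3(BJ)/def2-SVP, the methyl member's by +1.5 kcal/mol; the gap between the two, counted as the methyl member's barrier less the 1,3-dioxolan-2-yl member's, changes from +2.2 kcal/mol to +1.8 kcal/mol, by 0.4 kcal/mol.

Among 65 counted pairs that 82 reactions of the class form, the sizes of the moves have these medians: 1.0 kcal/mol for a barrier, 0.7 kcal/mol for a gap; for eight of ten gaps the move is 1.8 kcal/mol or less; of the 49 pairs with a called gap at B3LYP/def2-SVP the order is the same at B3LYP-D3(BJ)/def2-SVP for 45, the other way round for none and too close to call for 4; this pair is among those counted.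

Should a further pair of this class come up, the gap at B3LYP-D3(BJ)/def2-SVP is usually found within 1.8 kcal/mol of the gap at B3LYP/def2-SVP; against a gap's 0.7 kcal/mol, a barrier's own median move is 1.0 kcal/mol: more, but not twice as much; these numbers leave aside how near either level comes to the truth.

For this pair the gap's move is 0.4 kcal/mol: within the 1.8 kcal/mol that covers eight cases of ten; and the order stands: the lower barrier is the 1,3-dioxolan-2-yl member's at B3LYP/def2-SVP and at B3LYP-D3(BJ)/def2-SVP.

How often such an estimate holds was counted on some computed cases of the class; for further cases it may hold less often.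

On the same geometries the more reliable ωB97M-V/def2-TZVP gives barriers of 30.9 kcal/mol for the 1,3-dioxolan-2-yl member and 33.6 kcal/mol for the methyl member.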